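Let us start with what is on the board. The reactant is `NC(=O)N(N)CCO`, and with labels it reads `NC(=O)[N:1](N)[CH2:6][CH2:5]O`. N1 carries three things: the carbonyl carbon of a urea-type amide, an amino group, and the methylene carbon C6. C6 bears H6 and is joined to C5, and C5 is a methylene that holds the hydroxyl group. On the product side we have `[H]/[C-:6]=[N+:1](\N)C(N)=O` and `O[CH3:5]`. As drawn, C6 ends with a formal negative charge next to a formally positive N1, and the hydroxymethyl end leaves as methanol. Reading the two sides against each other, C6-C5 breaks, C6-H6 breaks, and C5-H6 forms. The three atoms C6, C5 and H6 make up a three-membered ring at the transition state, and N1 stands outside that ring.

What would one expect from the drawing alone? The forecaster reasoned that an ordinary carbon-carbon single bond has to be cut while a hydrogen crosses a lengthening gap, so the climb should be costly. The forecaster mistakenly thought that a hydrogen could not bridge two carbons that still stand at bonding distance, though such bridging occurs in the hydride shifts of carbocations. It reasoned that the carbon-carbon bond should therefore stretch first, and that H6 would slide over to C5 only afterwards. The forecaster pictured a partly separated arrangement at the top and expected the transition state to be late. Because the hydrogen transfer was thought to finish beyond the saddle point, the forecaster expected a profile in two stages through one transition state.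

Now we walk the path from the reactant end. Two conventions before any number goes on the board. For the energies, unless something else is named, an energy here is an electronic energy at B3LYP-D3(BJ)/def2-SVP in the gas phase, and a barrier is counted from the minimum at the reactant end of the path. For the bonds, the bond orders are of Wiberg's kind, in the IAO basis.

We stop at a point on the way up and look at the three-atom triangle, asking how long each of its sides is. There, 28% into the stretch of the path in which the bonds change, the electronic energy at B3LYP-D3(BJ)/def2-SVP in the gas phase stands at 69.5 kcal/mol above the minimum at the reactant end of the path; C5-H6 is 1.91 Å long (bond order 0.04), C6-H6 is 1.09 Å long (0.90), C6-C5 is 2.28 Å long (0.70).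

The next thing to watch is H6 itself: where does it stand between its two carbons once we are near the top? In the computed path, 50% into that stretch the energy stands at 82.1 kcal/mol; C5-H6 is 1.28 Å long (bond order 0.49), C6-H6 is 1.30 Å long (0.45), C6-C5 is 2.36 Å long (0.35).

How high is the top? The path's own summit corresponds to a barrier of 83.0 kcal/mol in electronic energy above the minimum at the reactant end of the path at B3LYP-D3(BJ)/def2-SVP in the gas phase. A single-point energy on the same geometries yields a barrier of 88.6 kcal/mol in electronic energy above the minimum at the reactant end of the path at ωB97M-V/def2-TZVP//B3LYP-D3(BJ)/def2-SVP in the gas phase. On the height, then, the blind forecast of 78.0 kcal/mol for the barrier in electronic energy above the minimum at the reactant end of the path at B3LYP-D3(BJ)/def2-SVP in the gas phase was 5.0 kcal/mol too low.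

Where does the saddle point sit among the bond changes? We find that the transition state lies at 46% of the stretch of the path in which the bonds change. The blind forecast that the transition state would be late does not hold: judged by how far the bond changes have come, the transition state is central.

Next comes the triangle at the saddle point itself, taken side by side: C6-C5 is further along than C5-H6 at the transition state, and at the transition state, C6-C5 is further along than C6-H6. Along the whole path we can mark the midpoint of each change: C6-C5 is half changed at 44% of the stretch of the path in which the bonds change, and C5-H6 is half changed at 50% of that stretch. As to the sequence, the blind forecast that C6-C5 would change before C5-H6 along the path has the numbers leaning its way: they put C6-C5 ahead, though not by enough on every measure for a firm call.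

That leaves the outline of the profile, and here the forecast that the path would run in two stages does not hold: the path has a single stage.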